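How far does the barrier of `c1ccc([CH:6]=[N+:5]=[N-:2])cc1.C[C:1]#[C:8]c1ncco1>>C[C:1]1=[C:8](c2ncco2)[C@H:6](c2ccccc2)[N:5]=[N:2]1` differ from one level of theory to the next?

Two new bonds have to be made, C6-C8 and N2-C1, and nothing breaks outright. C6-N5, drawn double in the diazo compound, drops to a single bond in the product, and C8-C1, the triple bond of the alkyne, is drawn double there. C6 carries the phenyl group, C8 the oxazole ring and C1 the methyl group. Walk round the product and you meet C1, C8, C6, N5 and N2 in a ring of five atoms.

As drawn, from left to right, this step is a 1,3-dipolar cycloaddition of a diazo compound to an alkyne.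

At the saddle point these reacting atoms form a ring of five atoms as well. The saddle point and the minima on both sides were optimised at B3LYP-D3(BJ)/def2-SVP in gas phase, and that is the geometry's own level. Every other level is a single point on those geometries. So your question splits in two. What does each of those levels do to the barrier, and what does the barrier then come to? And what becomes of the reaction energy?

One convention comes ahead of any number: unless the sentence names something else, read every energy as electronic energy at B3LYP-D3(BJ)/def2-SVP in the gas phase and every barrier as measured from the complex of the two partners.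

Take the shifts one level at a time. Begin with a change of basis set alone: with B3LYP-D3(BJ)/def2-SVP as the reference, B3LYP-D3(BJ)/6-31G(d)//B3LYP-D3(BJ)/def2-SVP gives a barrier, counted from the complex of the two partners, that is 1.5 kcal/mol lower, in electronic energy in the gas phase. Now a change of functional with the basis set kept: with B3LYP-D3(BJ)/def2-SVP as the reference, PBE0-D3(BJ)/def2-SVP//B3LYP-D3(BJ)/def2-SVP gives a barrier, counted from the complex of the two partners, that is 1.2 kcal/mol lower, in electronic energy in the gas phase. Functional and basis set both change in the next level: with B3LYP-D3(BJ)/def2-SVP as the reference, ωB97M-V/def2-TZVP//B3LYP-D3(BJ)/def2-SVP gives a barrier, counted from the complex of the two partners, that is 1.5 kcal/mol higher, in electronic energy in the gas phase. The last two levels share one functional and differ in basis set. Take the first of them: with B3LYP-D3(BJ)/def2-SVP as the reference, ωB97X-D/6-311+G(d,p)//B3LYP-D3(BJ)/def2-SVP gives a barrier, counted from the complex of the two partners, that is 2.9 kcal/mol higher, in electronic energy in the gas phase. And now the second: with B3LYP-D3(BJ)/def2-SVP as the reference, ωB97X-D/def2-TZVP//B3LYP-D3(BJ)/def2-SVP gives a barrier, counted from the complex of the two partners, that is 3.9 kcal/mol higher, in electronic energy in the gas phase.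

Now the barriers themselves, with the reference level in front: the barrier in electronic energy above the complex of the two partners in the gas phase, always with the saddle point and the minima on both sides as optimised at B3LYP-D3(BJ)/def2-SVP, comes to 18.1 kcal/mol at B3LYP-D3(BJ)/def2-SVP, 16.6 kcal/mol at B3LYP-D3(BJ)/6-31G(d), 16.9 kcal/mol at PBE0-D3(BJ)/def2-SVP, 19.6 kcal/mol at ωB97M-V/def2-TZVP, 21.0 kcal/mol at ωB97X-D/6-311+G(d,p) and 22.0 kcal/mol at ωB97X-D/def2-TZVP.

The reaction energies come in that order of levels too. For the reference, the step shows a -44.0 kcal/mol reaction energy at B3LYP-D3(BJ)/def2-SVP in the gas phase, in electronic energy, between the minima at the two ends of the path. The change of basis set alone gives a -47.7 kcal/mol reaction energy at B3LYP-D3(BJ)/6-31G(d)//B3LYP-D3(BJ)/def2-SVP in the gas phase, in electronic energy, between the minima at the two ends of the path. The change of functional gives a -53.1 kcal/mol reaction energy at PBE0-D3(BJ)/def2-SVP//B3LYP-D3(BJ)/def2-SVP in the gas phase, in electronic energy, between the minima at the two ends of the path. The next level has a -49.6 kcal/mol reaction energy at ωB97M-V/def2-TZVP//B3LYP-D3(BJ)/def2-SVP in the gas phase, in electronic energy, between the minima at the two ends of the path. The two levels with a shared functional give a -49.0 kcal/mol reaction energy at ωB97X-D/6-311+G(d,p)//B3LYP-D3(BJ)/def2-SVP in the gas phase, in electronic energy, between the minima at the two ends of the path and a -47.5 kcal/mol reaction energy at ωB97X-D/def2-TZVP//B3LYP-D3(BJ)/def2-SVP in the gas phase, in electronic energy, between the minima at the two ends of the path.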